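`COC(=O)O[C:1]1=[C:5](C)[CH2:8][S:2](=O)(=O)[CH2:3]1>>COC(=O)O[C:1]([C:5](C)=[CH2:8])=[CH2:3].O=[S:2]=O` and `CO[C:1]1=[C:5](C)[CH2:8][S:2](=O)(=O)[CH2:3]1>>CO[C:1]([C:5](C)=[CH2:8])=[CH2:3].O=[S:2]=O`.

One class holds both reactions shown: taken from left to right as drawn, either one is a cheletropic loss of sulfur dioxide from a 3-sulfolene to a diene.

The methoxycarbonyloxy member and the methoxy member share one core. Each left-hand side is a single molecule, a five-membered ring with one sulfur atom that carries two oxygen atoms. In that ring S2 is joined to C3 and C8, and the ring double bond lies between C1 and C5. Each right-hand side holds two separate molecules, sulfur dioxide and an open-chain diene. Two bonds break: C8-S2 and C3-S2 are gone on the right, and S2 with its two oxygen atoms makes up the sulfur dioxide. C8-C5 rises to a double bond, C1-C3 rises to a double bond, and C5-C1 drops to a single bond, so the carbon chain of the diene runs C3, C1, C5, C8. The one group changed is the group on C1: the methoxycarbonyloxy member carries a methoxycarbonyloxy group there, the methoxy member a methoxy group. An oxygen atom binds either group to C1 on both sides of the reaction. The group therefore sits on an atom whose bonds change. The lost bond C3-S2 lies on the neighbouring atom C3, and the lost bond C8-S2 lies on C8, further off beyond C5.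

Only the level changes; the reaction energies stay electronic and in the gas phase; for both members the reaction energy is taken between the separate, relaxed molecules of the two sides, right-hand side less left-hand side; the four numbers rest on the structures optimised at B3LYP-D3(BJ)/def2-SVP; two reaction energies within 1.0 kcal/mol of each other are too close to call; otherwise the more negative one is named as the lower.

At B3LYP/def2-SVP the methoxycarbonyloxy member shows a reaction energy of 2.1 kcal/mol, the methoxy member one of -1.5 kcal/mol, so that the methoxy member lies 3.6 kcal/mol lower.

The methoxycarbonyloxy member has a reaction energy of 8.6 kcal/mol at B3LYP-D3(BJ)/def2-SVP, the methoxy member one of 5.0 kcal/mol; the two differ by 3.6 kcal/mol, with the methoxy member the lower.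

The methoxy member's reaction energy less the methoxycarbonyloxy member's equals the energy of an exchange on paper, in which the methoxy member's reaction runs forwards and the methoxycarbonyloxy member's backwards.

On going from B3LYP/def2-SVP to B3LYP-D3(BJ)/def2-SVP the reaction energy of the methoxycarbonyloxy member shifts by +6.5 kcal/mol, the one of the methoxy member by +6.5 kcal/mol: the difference stays at -3.6 kcal/mol, the same to the tenth.

For 397 pairs from 293 reactions of the class, this change of level shifts a reaction energy by 7.8 kcal/mol and the difference within a pair by 0.3 kcal/mol, median sizes; in eight pairs out of ten the difference changes by at most 0.9 kcal/mol; of 300 pairs with a lower member at B3LYP/def2-SVP, that member is still the lower at B3LYP-D3(BJ)/def2-SVP in 284, the other one in none, and the call is too close in 16; this pair was itself counted.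

If the pair is a new one of this class, carry the difference at B3LYP/def2-SVP over unchanged; eight times out of ten the difference at B3LYP-D3(BJ)/def2-SVP lies within 0.9 kcal/mol of that; in 284 of the 300 ranked pairs the lower member stays the same; one reaction energy alone shifts by 7.8 kcal/mol in the median, at least double the 0.3 kcal/mol of a difference; whether either level is right in itself, these counts do not say.

The rule holds exactly here: the difference is the same to the tenth at both settings; the ranking is the same both times: the methoxy member lies lower at B3LYP/def2-SVP and at B3LYP-D3(BJ)/def2-SVP.

How often such an estimate holds was counted on some computed cases of the class; for further cases it may hold less often.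

The def2-SVP basis is too small for the bonds of oxidised sulfur. With the geometries unchanged, a better level, ωB97M-V/def2-TZVP, gives reaction energies of +19.0 kcal/mol for the methoxycarbonyloxy member and +14.5 kcal/mol for the methoxy member.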